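`O=[C:6]1[CH:4]=[C:2](C(F)(F)F)[C@H:9]1C1OCCO1`

One bond has to break, C6-C9: `O=[C:6]1[CH:4]=[C:2](C(F)(F)F)[C@H:9]1C1OCCO1>>O=[C:6]=[CH:4]/[C:2](C(F)(F)F)=[CH:9]/C1OCCO1`. No new bond forms between atoms that were apart. The reactant is a four-membered ring carrying a ketone carbonyl. Around that ring the drawing asks for more than one cut. C6-C4 rises to a double bond, C2-C9 rises to a double bond, and C4-C2 drops to a single bond. C6 then carries double bonds to its oxygen and to C4. The substituents are easy to place: the trifluoromethyl group stands on C2, the dioxolane ring and a hydrogen stand on C9, and C4 bears a hydrogen.

The step drawn here, read from left to right, is an electrocyclic ring opening of a cyclobutenone to a vinylketene.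

That leaves several open questions for a chemist holding this drawing. How long is C6-C9 at the top of the climb? Do the three neighbouring bonds move along with it, or does the ring break open while they wait? Does charge pile up on either end of the breaking bond? And how much energy does the whole change cost?

Start with the length. The ring bond begins with a C6-C9 distance of 1.57 Å at the reactant end of the path. The transition state, with a single imaginary frequency of 584i cm-1, has a C6-C9 distance of 2.09 Å at the transition state.

To follow the bonds along the path, a convention is needed: charges are IAO charges and bond orders are Wiberg bond orders in the IAO basis, at B3LYP-D3(BJ)/def2-SVP. How far has the breaking bond travelled? Here C6-C9 has made 55% of its change in bond order at the transition state, leaving C6-C9 with a bond order of 0.44. The other three bonds of the ring stand at C6-C4 with a bond order of 1.32, C2-C9 with a bond order of 1.30 and C4-C2 with a bond order of 1.43. Where does this point lie between the two ends? The transition state is central, and along the path the bonds change in one stage.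

Now the charges at the two carbons being pulled apart. The carbonyl end carries 0.39 e on C6 at the reactant end of the path and 0.40 e on C6 at the transition state. The end bearing the dioxolane ring carries -0.18 e on C9 at the reactant end of the path and -0.24 e on C9 at the transition state.

Then comes the cost. Unless something else is named, barriers are counted from the minimum at the reactant end of the path and given in electronic energy, in the gas phase, at ωB97M-V/def2-TZVP//B3LYP-D3(BJ)/def2-SVP. Does the height hang on the choice of method? Here one set of structures, the saddle point and the minima on both sides as optimised at B3LYP-D3(BJ)/def2-SVP, gives a barrier in electronic energy above the minimum at the reactant end of the path in the gas phase of 26.5 kcal/mol at B3LYP-D3(BJ)/def2-SVP, 28.9 kcal/mol at M06-2X/6-31G(d), 27.8 kcal/mol at M06-2X/def2-TZVP, 29.9 kcal/mol at ωB97X-D/6-311+G(d,p) and 29.0 kcal/mol at ωB97M-V/def2-TZVP. What does a surrounding medium do? Going from the gas phase to the SMD (solvation model based on density) continuum model of acetonitrile at B3LYP-D3(BJ)/def2-SVP, in electronic energy, raises the barrier, counted from the reactant at its lowest located minimum, by 1.5 kcal/mol.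

Where does the step end? The opened chain sits at the far end of the path with a 2.3 kcal/mol reaction energy in electronic energy between the minima at the two ends of the path at ωB97M-V/def2-TZVP//B3LYP-D3(BJ)/def2-SVP in the gas phase.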